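Which bonds have to be made and broken to take the sulfonium ylide on the left to the two molecules on the right of `COC[CH2:4][CH2:6][S@@+:9](C)[CH2-:8]>>C[S:9][CH3:8].COC[CH:4]=[CH2:6]`?

As drawn, from left to right, this step is an alpha',beta elimination of a free sulfonium ylide over five centres, the ylide carbon taking the beta hydrogen, giving an alkene and a sulfide.

H4-C8 is the new bond on the product side, and H4-C4 and C6-S9 are gone. The one molecule on the left is `[CH2-:8][S@+:9](C)[CH2:6][CH2:4]COC`. Its S9 carries a positive formal charge and three carbons: C8, which bears the negative formal charge and two hydrogens; a methyl group; and C6. C6 has two hydrogens and is joined to C4, and C4 bears H4, a second hydrogen and a methoxymethyl group. H4 passes from C4 to C8. The sulfide `C[S:9][CH3:8]` is dimethyl sulfide, with S9 between two methyl groups, one of them C8 with the former H4 on it. The alkene `[CH2:6]=[CH:4]COC` is allyl methyl ether, in which C4-C6 rises to a double bond and C6 is the methylene end. Neither product carries a formal charge.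

Each reaction energy is taken between the separate, relaxed molecules of the two sides; the geometries come from B3LYP-D3(BJ)/def2-SVP and stay the same at both levels; electronic energies in the gas phase are used throughout. This step's reaction energy reads -36.8 kcal/mol at B3LYP/def2-SVP and -29.4 kcal/mol at B3LYP-D3(BJ)/def2-SVP; that is a shift of +7.4 kcal/mol. Among the 50 steps counted for this class, the shift has its median at +7.3 kcal/mol; +5.0 kcal/mol to +9.6 kcal/mol holds eight of ten; this step is among those counted and lies inside that span. With a further step of this class in hand, the reaction energy at B3LYP-D3(BJ)/def2-SVP is estimated as the one at B3LYP/def2-SVP plus 7.3 kcal/mol, give or take 2.3 kcal/mol, as far as that span reaches from the median; what the margin covers is the shift's spread among the counted steps, not the error of either level. For this step the rule yields -36.8 kcal/mol plus 7.3 kcal/mol, that is -29.5 kcal/mol, against -29.4 kcal/mol at B3LYP-D3(BJ)/def2-SVP; the difference, 0.1 kcal/mol, is inside the margin.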